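As drawn, `[BH3-:9][NH3+:4]` carries a formally negative boron, B9, joined to a formally positive nitrogen, N4, and each of the two atoms bears hydrogens only. Its partner `[CH2:6]=[O:2]` is a carbonyl group whose carbon C6 bears two hydrogens and no other group. To reach `[BH2:9][NH2:4]` and `[CH3:6][OH:2]`, B9-H9 breaks and H9-C6 forms, while H4-N4 breaks and H4-O2 forms; C6-O2 drops to a single bond.

The forecaster pictured a coupled transfer of both hydrogens in a cyclic arrangement. It reasoned that the hydrogen on boron would go to the carbon as a hydride, and that the acidic hydrogen on nitrogen would go to the basic oxygen. The cost of breaking two bonds to hydrogen at once was expected to be offset by the two new bonds and by the emerging pi bond between boron and nitrogen. The forecaster judged the donor to be only moderately activated, and it thought the unsubstituted acceptor would keep the barrier on the lower side for transfers of this sort. For the reaction energy, the forecaster reasoned that saturating the carbonyl group should release much energy, and that the change on the donor side would give some of it back.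

A convention is needed before any value is quoted: unless something else is named, an energy here is an electronic energy at ωB97M-V/def2-TZVP on geometries from B3LYP-D3(BJ)/def2-SVP in the gas phase, and a barrier is counted from the separated molecules. For this saddle point the calculation finds a 2.0 kcal/mol barrier in electronic energy above the separated molecules at ωB97M-V/def2-TZVP//B3LYP-D3(BJ)/def2-SVP in the gas phase. On the height of the barrier, the blind forecast of 22.0 kcal/mol for the barrier in electronic energy above the separated molecules at ωB97M-V/def2-TZVP//B3LYP-D3(BJ)/def2-SVP in the gas phase lies 20.0 kcal/mol over the calculated value. The two sides of the equation are separated by a reaction energy in electronic energy between the separate, relaxed molecules of the two sides at ωB97M-V/def2-TZVP//B3LYP-D3(BJ)/def2-SVP in the gas phase that comes to -28.6 kcal/mol. The blind forecast of -21.0 kcal/mol for the reaction energy in electronic energy between the separate, relaxed molecules of the two sides at ωB97M-V/def2-TZVP//B3LYP-D3(BJ)/def2-SVP in the gas phase lies 7.6 kcal/mol over the calculated value.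

The same saddle point can be quoted in other kinds of energy. With vibrational corrections, going from electronic energy to electronic energy with zero-point energy at B3LYP-D3(BJ)/def2-SVP in the gas phase moves the barrier, counted from the separated molecules, by 0.5 kcal/mol, which counts as about the same. Likewise, going from electronic energy to enthalpy at B3LYP-D3(BJ)/def2-SVP in the gas phase moves the barrier, counted from the separated molecules, by 0.9 kcal/mol, which counts as about the same. The free energy is a different matter, and here the computed value is a 12.1 kcal/mol barrier in free energy (harmonic, 1 atm) above the separated molecules at ωB97M-V/def2-TZVP//B3LYP-D3(BJ)/def2-SVP in the gas phase. In the treatment of low modes after Grimme, the entropy of each vibration is placed between that of a harmonic oscillator and that of a free rotor, closer to the rotor the softer the vibration, while zero-point energy and enthalpy stay harmonic. Treated in this way, the step has a 12.2 kcal/mol barrier in free energy (low modes after Grimme, 1 atm) above the separated molecules at ωB97M-V/def2-TZVP//B3LYP-D3(BJ)/def2-SVP in the gas phase. Changing the standard state as well leads to a 10.3 kcal/mol barrier in free energy (low modes after Grimme, 1 M) above the separated molecules at ωB97M-V/def2-TZVP//B3LYP-D3(BJ)/def2-SVP in the gas phase.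

There remains the starting point of the count. The two molecules form a complex on the way to the saddle point, and from that zero the optimised structures yield an 11.2 kcal/mol barrier in electronic energy above the complex of the two partners at ωB97M-V/def2-TZVP//B3LYP-D3(BJ)/def2-SVP in the gas phase. In free energy from that same zero one obtains an 11.3 kcal/mol barrier in free energy (harmonic, 1 atm) above the complex of the two partners at ωB97M-V/def2-TZVP//B3LYP-D3(BJ)/def2-SVP in the gas phase.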